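In `O=C(C[C:3](=[O:9])[CH2:5][SiH3:7])C(F)(F)F>>O=C(C[C:3]([O:9][SiH3:7])=[CH2:5])C(F)(F)F`, the bond to be made is Si7-O9 and the bond to be broken is Si7-C5. As drawn, from left to right, this step is a 1,3-shift of a silyl group from carbon to oxygen. The reactant is a diketone whose two carbonyl groups are joined through a single methylene carbon. One of the carbonyl carbons bears the trifluoromethyl group. The other is C3, which is double-bonded to O9 and single-bonded to C5. C5 is a second methylene carbon, and it links C3 to Si7, the silicon of a silyl group with three hydrogens. The product is a silyl enol ether that also contains a ketone, the trifluoromethyl ketone. On the product side, Si7 has passed from C5 to O9, and O9 bridges C3 and Si7. C3-O9 drops to a single bond. C5-C3 rises to a double bond, which makes C5 a methylene end with two hydrogens and a single neighbouring heavy atom. C3 carries three substituents in the product: O9, C5 and the methylene carbon that leads to the trifluoromethyl ketone. Only the level of the energy changes: the geometries are those of B3LYP-D3(BJ)/def2-SVP; electronic energies in the gas phase are used throughout; reaction energies are differences between the reactant and the product, each at its lowest located minimum. At M06-2X/def2-TZVP this step's reaction energy is -11.1 kcal/mol; at ωB97M-V/def2-TZVP it is -7.8 kcal/mol, a shift of +3.3 kcal/mol. Within the class, over 203 counted steps, the same change of level shifts the reaction energy by +2.9 kcal/mol in the median, by +2.5 kcal/mol to +3.4 kcal/mol in eight of ten; this step is among those counted and lies inside that span. For a further step of this class, the class's rule gives its reaction energy at ωB97M-V/def2-TZVP as the one at M06-2X/def2-TZVP plus 2.9 kcal/mol, usually to within 0.5 kcal/mol, as far as that span reaches from the median; it is the shift's spread that the margin measures: how near either level comes to the true value is another matter. Worked on this step, -11.1 kcal/mol plus 2.9 kcal/mol makes -8.2 kcal/mol; the value computed at ωB97M-V/def2-TZVP is -7.8 kcal/mol, 0.4 kcal/mol away, inside the margin.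

How often such an estimate holds was counted on some computed cases of the class; for further cases it may hold less often.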